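Student: Which bonds have to be made and broken in `[CH:4]#[N+:9][NH-:5].CC(C)[C:3](C)=[CH2:6]>>CC(C)[C@:3]1(C)[CH:4]=[N:9][NH:5][CH2:6]1`, and how high is its barrier?

Tutor: Two bonds have to be made, C4-C3 and N5-C6, and neither molecule loses a bond outright: what the drawing asks of the old bonds is a change of order. The step drawn here, read from left to right, is a 1,3-dipolar cycloaddition of a nitrile imine to an alkene. Let me take the molecules one at a time. The nitrile imine is a chain of three heavy atoms, C4, N9 and N5. C4 carries one hydrogen and is joined to N9 by a triple bond. N9 carries the formal positive charge and no hydrogen, and a single bond links it to N5. N5 carries the formal negative charge and one hydrogen. Beyond those two hydrogens, the chain bears no substituent. The alkene has its double bond between C3 and C6. C6 is a methylene end with two hydrogens. C3 has no hydrogen: it bears a methyl group and an isopropyl group. This molecule is neutral, with no formal charge on any atom. Now the changes. C4, the carbon end of the chain, bonds to C3, the substituted end of the alkene, and that is the new bond C4-C3. N5, the nitrogen end of the chain, bonds to C6, the methylene end, and that is the new bond N5-C6. C3-C6 drops to a single bond. C4-N9 is drawn as a triple bond on the left and as a double bond on the right. What is new in the product is a five-membered ring of C3, C4, N9, N5 and C6. C3 is now a stereocentre with four carbon neighbours: its methyl and isopropyl groups, C4 and C6. N5 has C6 as a new neighbour, and neither nitrogen carries a formal charge. B3LYP-D3(BJ)/def2-SVP for energies, geometries and harmonic frequencies alike, ideal gases at 298.15 K and 1 atm each; in this class two molecules meet at the saddle point, and barriers count from the separated molecules. A Gibbs free energy of activation adds to the electronic barrier the changes in zero-point energy, thermal enthalpy and, times minus the temperature, entropy. This reaction's barrier: 7.4 kcal/mol in electronic energy, 21.1 kcal/mol in free energy; the correction is +13.7 kcal/mol. Two molecules become one unit at the saddle point, so free motion turns into vibration: the entropy term alone comes to +13.0 kcal/mol. Four in five of 176 counted reactions of the class show a correction from +12.5 kcal/mol to +14.3 kcal/mol, median +13.2 kcal/mol; here it lies inside that range. Among these reactions a correction of +13.2 kcal/mol brought the electronic barrier to the one in free energy, within a margin of 1.1 kcal/mol, in at least four cases in five. 7.4 kcal/mol plus 13.2 kcal/mol makes 20.6 kcal/mol; computed: 21.1 kcal/mol; the gap, 0.5 kcal/mol, lies inside the margin.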